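The forecaster could see the drawn structures and the bonds that change, and it could see none of the calculation's numbers. The reaction before it was this: `c1c([C@@H]2N(N=C(C2)c2cc(C)[c:2]([O-:7])cc2)c2ccccc2)occ1.C([CH2:8][Cl:3])(NC)=O>>[O:7]([c:2]1c(cc(C2C[C@H](c3occc3)N(N=2)c2ccccc2)cc1)C)[CH2:8]C(=O)NC.[Cl-:3]`.

The drawing shows a substitution of halide by an aryloxide.

What can be read off the drawing? The substrate carries its negative charge on O7, which is bonded to the ring carbon C2. A methyl group stands on the ring carbon next to C2. The chloroacetamide has C8 between Cl3 and the amide carbonyl carbon. O7-C8 forms, and C8-Cl3 breaks.

How high should the barrier be? The forecaster reasoned that the bare anion would be drawn strongly to the chloroacetamide. It thought that the carbonyl next to C8 would activate that carbon. The forecaster reasoned that the charge of the aryloxide would spread into the ring and weaken the nucleophile. The forecaster judged that the attraction would put the electronic energy of the transition state below the isolated molecules. It assumed that joining two molecules into one would cost free energy. The forecaster concluded that the barrier would be positive once that cost was counted.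

What should the two changing bonds look like at the saddle point? The forecaster expected O7-C8 to be long there compared with the product. It expected C8-Cl3 to be stretched there compared with the reactant.

Now to the height of the barrier.

Behind both geometries and energies stands OrbMol v2, a neural network potential.

Counting starts at the separated molecules, with gas-phase free energy (low modes treated after Grimme, 298 K, 1 atm), except where stated.

The calculation yields an 18.7 kcal/mol barrier. The blind forecast of 8.0 kcal/mol for the barrier ended up 10.7 kcal/mol too low. The barrier belongs to a single starting conformer.

What separates the two sides of the drawn equation? The step as a whole carries a reaction energy of 5.5 kcal/mol, between the separate, relaxed molecules of both sides.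

What does the transition state look like? The optimised structure shows an angle O7-C8-Cl3 of 174° at the transition state.

How far have the bonds changed there? GFN2-xTB supplied the Wiberg bond orders and the charges. The two bonds at C8 show an O7-C8 bond order of 0.38 in the transition structure and a C8-Cl3 bond order of 0.43. The bond from O7 to the ring shows a C2-O7 bond order of 1.29.

Has charge moved between the two molecules? The substrate has given up charge at the transition state, and the chloroacetamide has taken up charge at the transition state.

Two lengths remain, one on each side of C8.

On the oxygen side, the calculation places O7-C8 at 1.42 Å at the end of the path beside an O7-C8 length of 1.96 Å in the transition structure. The forecast of 2.03 Å for O7-C8 lay 0.07 Å too long.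

On the chlorine side, the optimised structures give C8-Cl3 at 1.80 Å at the start of the path and C8-Cl3 at 2.28 Å at the saddle point. The guess of 2.13 Å for C8-Cl3 turned out 0.15 Å too short. The potential imitates ωB97M-V with def2-TZVPD. The uphill reaction energy belongs to the gas phase, where nothing solvates the small halide ion; in a polar solvent such an alkylation as a rule runs downhill.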